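`C/[N+:6]([CH2-:2])=[CH:9]\C#N.C[CH:4]=[CH2:8]`

Bonds C9-C4 and C2-C8 have to be made in `C/[N+:6]([CH2-:2])=[CH:9]\C#N.C[CH:4]=[CH2:8]>>C[N:6]1[CH2:2][CH2:8][C@H:4](C)[C@@H:9]1C#N`, and C4-C8 drops to a single bond.

The step drawn here, read from left to right, is a 1,3-dipolar cycloaddition of an azomethine ylide to an alkene.

What are the two molecules on the left? The ylide `[CH2-:2]/[N+:6](C)=[CH:9]/C#N` is a chain of C2, N6 and C9. C2 is a methylene carbon with the formal negative charge. N6 carries the formal positive charge and a methyl group. C9, the carbon doubly bonded to that nitrogen, bears one hydrogen and the cyano group. The alkene `[CH2:8]=[CH:4]C` has a methylene end, C8, and a second alkene carbon, C4, which bears a methyl group.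

What stands on the right? The product `C[C@H]1CCN(C)[C@H]1C#N` is one neutral molecule, a saturated five-membered ring with one nitrogen in it.

In what order do the atoms stand in that ring? They run N6, C2, C8, C4, C9. The nitrogen has three single bonds and no formal charge, and C4 and C9 are stereocentres.

The two levels differ in how the energy is computed, not in the structures: the geometries are those of B3LYP-D3(BJ)/def2-SVP; a reaction energy is the difference between the separate, relaxed molecules of the two sides; electronic energies in the gas phase are used throughout.

This step's reaction energy reads -56.8 kcal/mol at B3LYP-D3(BJ)/def2-SVP and -63.6 kcal/mol at ωB97M-V/def2-TZVP: a shift of -6.8 kcal/mol.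

Among the 449 steps counted for this class, shifts run from -8.5 kcal/mol to -5.0 kcal/mol in eight cases of ten, with a median of -6.9 kcal/mol; among those counted, this step lies inside that span.

For a further step of this class, the reaction energy at ωB97M-V/def2-TZVP is estimated as the one at B3LYP-D3(BJ)/def2-SVP less 6.9 kcal/mol, usually to within 1.9 kcal/mol, as far as that span reaches from the median; the margin tells how well the one level can stand in for the other in this class, not how accurate either is.

Worked on this step, -56.8 kcal/mol less 6.9 kcal/mol makes -63.7 kcal/mol, against -63.6 kcal/mol at ωB97M-V/def2-TZVP; the difference, 0.1 kcal/mol, is inside the margin.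

How often such an estimate holds was counted on some computed cases of the class; for further cases it may hold less often.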